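Bonds to make and break, named by atom label, read off this drawing: `COC(=O)Oc1ccc(/[N:4]=[CH:6]/[C:3](C)=[N+:1]=[N-:7])cc1>>COC(=O)Oc1ccc(-[n:4]2[cH:6][c:3](C)[n:1][n:7]2)cc1`. The step drawn here, read from left to right, is a ring closure of an alpha-diazoimine to a 1,2,3-triazole.

N4-N7 is the one bond that forms, and no bond breaks outright. N4-C6 is the imine double bond as drawn; it drops to a single bond. C6-C3 is a single bond as drawn, linking the imine carbon to the diazo carbon; it rises to a double bond. C3-N1 is a double bond as drawn; it drops to a single bond. N1-N7 joins the two diazo nitrogens and is drawn double on both sides, so the drawing alone gives me no change to write down for it.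

Now the atoms, so I can find them again later. The reactant is an open chain on an aryl ring. N4 carries that ring and is double-bonded to C6, and C6 bears one hydrogen. C3 carries a methyl group and the diazo unit: C3 is double-bonded to N1, and N1 is double-bonded to N7, with the formal plus charge on N1 and the formal minus charge on the terminal N7. Para to N4, the aryl ring carries the oxygen of a methyl carbonate group, which is drawn the same on both sides of the arrow.

What is new in the product is a five-membered ring of N4, C6, C3, N1 and N7, with no formal charges left. N4 now bears the aryl group and two ring bonds, and N7 sits between N4 and N1.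

Gas phase, electronic energies, barriers from the minimum at the reactant end of the path; the geometries come from B3LYP-D3(BJ)/def2-SVP. This step's barrier is 6.7 kcal/mol at B3LYP-D3(BJ)/def2-SVP and 8.7 kcal/mol at ωB97M-V/def2-TZVP: it moves by +2.0 kcal/mol. Eight of ten of the 31 steps of its class computed alike show a move between +2.1 kcal/mol and +2.3 kcal/mol, with a median of +2.3 kcal/mol: this step lies under the lower end of that span. Add the class's median to a barrier at B3LYP-D3(BJ)/def2-SVP: in eight of ten or more of these steps the sum lay within 0.2 kcal/mol of the barrier at ωB97M-V/def2-TZVP; on a next step of the class allow for as much. For this step the sum is 9.0 kcal/mol and the barrier at ωB97M-V/def2-TZVP 8.7 kcal/mol: 0.3 kcal/mol apart, outside the allowance; taken as it is, the barrier at B3LYP-D3(BJ)/def2-SVP misses that at ωB97M-V/def2-TZVP by 2.0 kcal/mol; this step is one of the 31 steps counted.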